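Student: In `CC(C)O[C:8](=[CH2:4])[CH2:7][N+:6](C)(C)[O-:1]>>CC(C)O[C:8]([CH2:4][O:1][N:6](C)C)=[CH2:7]`, which bonds have to be made, which have to be broken, and what stands at the atoms that react?

Tutor: The bond to make is C4-O1, and the bond to break is C7-N6. The step drawn here, read from left to right, is a [2,3]-Meisenheimer rearrangement of an allylic amine oxide. On the left stands `[CH2:4]=[C:8]([CH2:7][N+:6](C)(C)[O-:1])OC(C)C`, an amine oxide that is neutral overall. N6 bears a formal positive charge and has four partners: two methyl groups, C7 and O1. O1 bears the formal negative charge. C7 is a methylene group linking N6 to C8. C8 bears no hydrogen: its three partners are the oxygen of an isopropoxy group, C7 and C4, and its double bond runs to C4, a methylene end. Read along the reactant, the atoms in play run O1, N6, C7, C8, C4, with O1 and C4 as the two unbonded ends of that chain. On the right stands `[CH2:7]=[C:8]([CH2:4][O:1][N:6](C)C)OC(C)C`, a hydroxylamine ether with no formal charges. Its chain runs N6, O1, C4, C8, C7. C4 is now a methylene group linking C8 to O1. C4-C8 drops to a single bond and C8-C7 rises to a double bond, and C7 becomes the methylene end.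

The energies are electronic, in the gas phase; both levels are run on one set of geometries, from B3LYP-D3(BJ)/def2-SVP; a reaction energy is the difference between the reactant and the product, each at its lowest located minimum. This step's reaction energy is -15.2 kcal/mol at B3LYP-D3(BJ)/def2-SVP and -11.3 kcal/mol at ωB97M-V/def2-TZVP; the shift is +3.9 kcal/mol. In this class, with 91 steps counted, the median shift is +3.3 kcal/mol and eight of ten fall between +1.3 kcal/mol and +4.1 kcal/mol; among those counted, this step lies inside that span. On a further step of the class, the estimate of the reaction energy at ωB97M-V/def2-TZVP is the value at B3LYP-D3(BJ)/def2-SVP plus 3.3 kcal/mol, usually to within 2.0 kcal/mol (how far that span reaches from its median); the margin is on the shift between the two levels alone, not on how accurate either level is; a margin of more than half the median (2.0 kcal/mol on 3.3 kcal/mol) leaves the sign of the shift settled in eight cases of ten and its size open between +1.3 kcal/mol and +4.1 kcal/mol: what carries over is which way, not how far. Applied to this step, the rule turns -15.2 kcal/mol into -11.9 kcal/mol (plus 3.3 kcal/mol); the calculation at ωB97M-V/def2-TZVP has -11.3 kcal/mol; the two values lie 0.6 kcal/mol apart, inside the margin; taken over unchanged, the value at B3LYP-D3(BJ)/def2-SVP would lie 3.9 kcal/mol from the one at ωB97M-V/def2-TZVP.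

How often such an estimate holds was counted on some computed cases of the class; for further cases it may hold less often.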